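The bonds to be made and broken are named by the atom labels of the reaction `C[c:5]1[n:3][n:1][n:4](-c2cccc(C3CCC3)c2)[n:8]1>>C[C:5]#[N+:8][N-:4]c1cccc(C2CCC2)c1.[N:3]#[N:1]`. As drawn, from left to right, this step is a loss of dinitrogen from a 2,5-disubstituted tetrazole to a nitrile imine. The reactant `C[c:5]1[n:3][n:1][n:4](-c2cccc(C3CCC3)c2)[n:8]1` is built on a five-membered ring of four nitrogen atoms and one carbon atom. The order of atoms round that ring is C5, N3, N1, N4, N8 and back to C5. Written with localised bonds, the ring holds double bonds at C5-N8 and N1-N3 and single bonds at C5-N3 and N4-N1. C5 carries a methyl group. N4 carries a benzene ring, joined through one of its carbon atoms, and that benzene ring bears a cyclobutyl group in the meta position. N1, N3 and N8 carry no substituent, and each of them has its place in the ring alone. Two ring bonds break: C5-N3 and N4-N1. These two bonds are the links that tie the N1-N3 unit to the rest of the ring, so breaking them opens the ring and divides its atoms into two sets, N1 and N3 in one, C5, N8 and N4 in the other. No bond forms between atoms that are apart in the reactant. The remaining two changes are changes of order, on bonds that the ring already holds: C5-N8 rises to a triple bond, and N1-N3 rises to a triple bond. No hydrogen atom changes place, and the methyl group, the benzene ring and the cyclobutyl group hold none of the changing bonds. One molecule gives two. N1 and N3 make up `N#N`. The open chain `C[C:5]#[N+:8][N-:4]c1cccc(C2CCC2)c1` is new in its carbon-nitrogen triple bond, with a formal positive charge on N8 and a formal negative charge on N4, which bears the benzene ring. B3LYP-D3(BJ)/def2-SVP for energies, geometries and harmonic frequencies alike, an ideal gas at 298.15 K and 1 atm; in this class one molecule passes through the saddle point, and barriers count from the minimum at the reactant end of the path. The Gibbs free energy of activation is the electronic barrier plus the changes in zero-point energy and thermal enthalpy, plus the entropy term, which is minus the temperature times the change in entropy. In electronic energy 39.7 kcal/mol, in free energy 35.4 kcal/mol: this reaction's correction comes to -4.3 kcal/mol. By itself the entropy term is -1.3 kcal/mol: on one molecule's way to the saddle point, translation and nearly all rotation stay as they were. 56 reactions counted for the class: a median correction of -4.3 kcal/mol, four in five between -4.9 kcal/mol and -3.9 kcal/mol; here it lies inside that range. For a further reaction of the class: its electronic barrier less 4.3 kcal/mol, margin 0.6 kcal/mol: enough in at least four of five counted reactions. Here: 39.7 kcal/mol less 4.3 kcal/mol leaves 35.4 kcal/mol, against 35.4 kcal/mol computed: 0.0 kcal/mol apart, inside the margin.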